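Which groups sit on the reacting atoms of `C[C:7]1=[CH:6][C@H:5]([B:4]2OCCO2)[CH:1]=[CH:2]1>>C[C:7]1=[CH:2][C@@H:1]([B:4]2OCCO2)[CH:5]=[CH:6]1`? C5 carries one hydrogen and the boron atom B4, which belongs to a five-membered ring with two oxygens and two carbons. Its ring neighbour C1 carries one hydrogen and is drawn double-bonded to C2. The methyl group stands on C7, which is drawn double-bonded to C6. On the right of the arrow B4 stands on C1: B4-C1 forms and B4-C5 breaks. C5-C6 rises to a double bond, and so does C2-C7. C1-C2 drops to a single bond, and C7-C6 drops to a single bond.

As drawn, from left to right, this step is a [1,5]-sigmatropic shift of a boryl group around a cyclopentadiene ring. The two sides of this step are mirror images of one molecule, which a drawing without stereo marks does not show: the step is degenerate.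

What has to be known next? First, where the structures come from: the saddle point and the minima on both sides were optimised at B3LYP-D3(BJ)/def2-SVP in the gas phase, and every other level here is a single point on those geometries. Then two questions stay open. How high is the barrier at the geometry's own level, and how far does that number differ from level to level?

Energies are given in electronic energy at B3LYP-D3(BJ)/def2-SVP in the gas phase and a barrier is counted from the reactant at its lowest located minimum, unless something else is named. For the geometry's own level, the calculation gives a 13.6 kcal/mol barrier at B3LYP-D3(BJ)/def2-SVP in the gas phase, in electronic energy, above the reactant at its lowest located minimum, and beside it stands a reaction energy of 0.0 kcal/mol at B3LYP-D3(BJ)/def2-SVP in the gas phase, in electronic energy, between the reactant and the product, each at its lowest located minimum.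

What remains of this number on the same geometries with the same basis set? There the calculation yields a 14.1 kcal/mol barrier at B3LYP/def2-SVP//B3LYP-D3(BJ)/def2-SVP in the gas phase, in electronic energy, above the reactant at its lowest located minimum, along with a reaction energy of 0.0 kcal/mol at B3LYP/def2-SVP//B3LYP-D3(BJ)/def2-SVP in the gas phase, in electronic energy, between the reactant and the product, each at its lowest located minimum. How far apart are the two barriers? Going from B3LYP-D3(BJ)/def2-SVP to B3LYP/def2-SVP//B3LYP-D3(BJ)/def2-SVP, in electronic energy in the gas phase, moves the barrier, counted from the reactant at its lowest located minimum, by 0.5 kcal/mol: the two values count as about the same.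

Now the basis set is the thing to test, with the geometry's functional kept. On the same geometries the calculation brings a 14.2 kcal/mol barrier at B3LYP-D3(BJ)/6-31G(d)//B3LYP-D3(BJ)/def2-SVP in the gas phase, in electronic energy, above the reactant at its lowest located minimum, and with it a reaction energy of 0.0 kcal/mol at B3LYP-D3(BJ)/6-31G(d)//B3LYP-D3(BJ)/def2-SVP in the gas phase, in electronic energy, between the reactant and the product, each at its lowest located minimum. What is the shift? Going from B3LYP-D3(BJ)/def2-SVP to B3LYP-D3(BJ)/6-31G(d)//B3LYP-D3(BJ)/def2-SVP, in electronic energy in the gas phase, moves the barrier, counted from the reactant at its lowest located minimum, by 0.6 kcal/mol: the two values count as about the same.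

A sceptic asks next about another functional, taken with two basis sets. On those geometries the first pairing brings an 11.6 kcal/mol barrier at M06-2X/6-31G(d)//B3LYP-D3(BJ)/def2-SVP in the gas phase, in electronic energy, above the reactant at its lowest located minimum, together with a reaction energy of 0.0 kcal/mol at M06-2X/6-31G(d)//B3LYP-D3(BJ)/def2-SVP in the gas phase, in electronic energy, between the reactant and the product, each at its lowest located minimum. Going from B3LYP-D3(BJ)/def2-SVP to M06-2X/6-31G(d)//B3LYP-D3(BJ)/def2-SVP, in electronic energy in the gas phase, lowers the barrier, counted from the reactant at its lowest located minimum, by 2.0 kcal/mol. On the same geometries the second brings a 12.8 kcal/mol barrier at M06-2X/6-311+G(d,p)//B3LYP-D3(BJ)/def2-SVP in the gas phase, in electronic energy, above the reactant at its lowest located minimum, and also a reaction energy of 0.0 kcal/mol at M06-2X/6-311+G(d,p)//B3LYP-D3(BJ)/def2-SVP in the gas phase, in electronic energy, between the reactant and the product, each at its lowest located minimum. Going from B3LYP-D3(BJ)/def2-SVP to M06-2X/6-311+G(d,p)//B3LYP-D3(BJ)/def2-SVP, in electronic energy in the gas phase, moves the barrier, counted from the reactant at its lowest located minimum, by 0.8 kcal/mol: the two values count as about the same.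

One functional is still untested. On those geometries it carries a 10.3 kcal/mol barrier at PBE0-D3(BJ)/def2-SVP//B3LYP-D3(BJ)/def2-SVP in the gas phase, in electronic energy, above the reactant at its lowest located minimum, and next to it a reaction energy of 0.0 kcal/mol at PBE0-D3(BJ)/def2-SVP//B3LYP-D3(BJ)/def2-SVP in the gas phase, in electronic energy, between the reactant and the product, each at its lowest located minimum. And the shift here? Going from B3LYP-D3(BJ)/def2-SVP to PBE0-D3(BJ)/def2-SVP//B3LYP-D3(BJ)/def2-SVP, in electronic energy in the gas phase, lowers the barrier, counted from the reactant at its lowest located minimum, by 3.3 kcal/mol.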